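`C/[N:8]=[CH:1]/[C:4](C1CCC1)=[N+:2]=[N-:9]`

The cyclobutyl group sits on C4 and the methyl group on N8 in `C/[N:8]=[CH:1]/[C:4](C1CCC1)=[N+:2]=[N-:9]>>C[n:8]1[cH:1][c:4](C2CCC2)[n:2][n:9]1`. As drawn, from left to right, this step is a ring closure of an alpha-diazoimine to a 1,2,3-triazole. Reading along the reactant's chain: N8 has a double bond to C1, which carries one hydrogen; C1 has a single bond to C4; C4 has a double bond to N2; and N2 has a double bond to N9, the terminal nitrogen. N2 has the formal plus charge and N9 the formal minus charge. N8 and N9 are the two ends of the five-atom chain N8, C1, C4, N2, N9. The one new bond is N8-N9, and it closes that chain into a five-membered ring with three nitrogens in a row. N8 now bears the methyl group, C1 and N9, and the product has no formal charges. Drawn with localised bonds, C1-C4 rises to a double bond, and N8-C1 and C4-N2 each drop to a single bond. Counted from the reactant at its lowest located minimum: electronic energies, gas phase, geometries from B3LYP-D3(BJ)/def2-SVP throughout. The barrier of this step: 9.3 kcal/mol at B3LYP/def2-SVP; 9.7 kcal/mol at B3LYP-D3(BJ)/def2-SVP; the move, +0.4 kcal/mol. The class's own record, 80 steps computed alike: a median move of -0.6 kcal/mol, eight of ten from -1.1 kcal/mol to +0.1 kcal/mol: this step lies over the upper end of that span. The class's median move, -0.6 kcal/mol, is smaller than the allowance: on a next step of this class computed alike it is the allowance that counts: 0.7 kcal/mol around the barrier at B3LYP/def2-SVP with the median added, as in eight of ten or more of these steps. If nothing is added, this step's barrier at B3LYP/def2-SVP is 0.4 kcal/mol off the one at B3LYP-D3(BJ)/def2-SVP; adding the median gives 8.7 kcal/mol and leaves 1.0 kcal/mol: outside the allowance; for this one step adding the median widens the miss. The 80 steps counted include this step.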